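`[CH2:2]=[S+:1][O-:8].O=C(C1CC1)[CH:5]=[CH2:6]`

What happens to C2-C6, O8-C5, C2-S1 and C6-C5 in `[CH2:2]=[S+:1][O-:8].O=C(C1CC1)[CH:5]=[CH2:6]>>O=C(C1CC1)[C@@H:5]1[O:8][S:1][CH2:2][CH2:6]1`, and where does this step stand in its class? As drawn, from left to right, this step is a 1,3-dipolar cycloaddition of a sulfine (a thiocarbonyl oxide) to an alkene. C2-C6 and O8-C5 are the new bonds of the product side, and neither pair of atoms is bonded on the reactant side. C2-S1 drops to a single bond, and C6-C5 drops to a single bond. One reactant, `[CH2:2]=[S+:1][O-:8]`, is the sulfine, a chain of three atoms in which the methylene carbon C2 is double-bonded to S1, which bears a formal positive charge, and S1 is singly bonded to O8, which bears a formal negative charge. The other reactant, `[CH2:6]=[CH:5]C(=O)C1CC1`, is a vinyl ketone: C6 is its terminal methylene carbon, while C5 carries one hydrogen and is joined to the carbonyl carbon, which also bears a cyclopropyl ring. The product, `O=C(C1CC1)[C@H:5]1[CH2:6][CH2:2][S:1][O:8]1`, is a saturated five-membered ring running O8, S1, C2, C6, C5 and back to O8, with no formal charge on any atom. C5 has four different substituents in it, namely O8, C6, one hydrogen and the cyclopropyl carbonyl group, and the drawing gives this centre a defined configuration. The geometries come from B3LYP-D3(BJ)/def2-SVP and stay the same at both levels; each reaction energy is taken between the separate, relaxed molecules of the two sides; electronic energies in the gas phase are used throughout. From B3LYP-D3(BJ)/def2-SVP to ωB97M-V/def2-TZVP this step's reaction energy goes from -46.9 kcal/mol to -37.4 kcal/mol; the shift is +9.5 kcal/mol. Among the 512 steps counted for this class, the shift has a median of +8.1 kcal/mol, eight of ten from +6.5 kcal/mol to +9.6 kcal/mol; among those counted, this step lies inside that span. On a further step of the class, the class's rule gives its reaction energy at ωB97M-V/def2-TZVP as the one at B3LYP-D3(BJ)/def2-SVP plus 8.1 kcal/mol, usually to within 1.6 kcal/mol, that span's farthest reach from its median; it is the shift's spread that the margin measures: how near either level comes to the true value is another matter. On this step: -46.9 kcal/mol plus 8.1 kcal/mol gives -38.8 kcal/mol, against -37.4 kcal/mol at ωB97M-V/def2-TZVP; the difference, 1.4 kcal/mol, is inside the margin.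

How often such an estimate holds was counted on some computed cases of the class; for further cases it may hold less often.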